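`CC(C)[C:9](=[CH2:2])[CH2:3][Se@@:6](C)=[O:8]`

The ring of reacting atoms in which the bonds change holds five atoms at the saddle point, C2, C9, C3, Se6 and O8, in the reaction `CC(C)[C:9](=[CH2:2])[CH2:3][Se@@:6](C)=[O:8]>>CC(C)[C:9]([CH2:2][O:8][Se:6]C)=[CH2:3]`. As drawn, from left to right, this step is a [2,3]-sigmatropic rearrangement of an allylic sulfoxide or selenoxide (the Mislow-Evans type).

The reactant is an open-chain selenoxide. Its allyl unit runs from the terminal methylene carbon C2, through C9, to the methylene carbon C3. C2 and C9 are joined by the drawn double bond, C9 and C3 by a single bond. C9 carries no hydrogen: its third substituent is an isopropyl group, which stands outside the ring of reacting atoms. C3 bears two hydrogens and the selenium atom Se6. Se6 also bears a methyl group and the oxygen O8, drawn with a double bond, and the structure specifies the configuration at Se6. In the reactant, O8 and C2 are unbonded, and the allyl unit is linked to selenium through C3-Se6 alone.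

One bond forms, one breaks, and three change their order. C2-O8 forms. C3-Se6 breaks. C9-C3 rises to a double bond. C2-C9 drops to a single bond, and Se6-O8 drops to a single bond as well. New in the product is a chain of carbon, oxygen and selenium: C2 now bears O8, O8 links it to Se6 with its methyl group, and C3 is the terminal methylene of the double bond. The isopropyl group remains on C9, and the product as drawn has no stereocentre.

Both barriers count from the reactant at its lowest located minimum, at B3LYP-D3(BJ)/def2-SVP in the gas phase, with geometries and harmonic frequencies of that level; in this class one molecule passes through the saddle point. Zero-point energy is what a molecule's vibrations keep at absolute zero; a barrier takes in its change from starting point to saddle point. In electronic energy 9.3 kcal/mol, with zero-point energy 8.6 kcal/mol: this reaction's correction comes to -0.7 kcal/mol. Over 114 counted reactions of the class: a median of -0.7 kcal/mol, -1.0 kcal/mol to -0.5 kcal/mol for four in five. For a further reaction of the class: its electronic barrier less 0.7 kcal/mol, margin 0.3 kcal/mol: enough in at least four of five counted reactions. 9.3 kcal/mol less 0.7 kcal/mol leaves 8.6 kcal/mol; computed: 8.6 kcal/mol; the gap, 0.0 kcal/mol, lies inside the margin. On the same geometries the more reliable ωB97M-V/def2-TZVP gives this step an electronic barrier of 17.7 kcal/mol.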